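`[Cl:7][C:8][Cl:3].CC(C)(c1ccc(Br)cc1)[C:5]#[CH:4]>>CC(C)(c1ccc(Br)cc1)[C:5]1=[CH:4][C:8]1([Cl:7])[Cl:3]`

`[Cl:7][C:8][Cl:3].CC(C)CC(C)(C)[C:5]#[CH:4]>>CC(C)CC(C)(C)[C:5]1=[CH:4][C:8]1([Cl:7])[Cl:3]`

The pair shown is made of two reactions of a single class: each time, from left to right as drawn, an addition of a singlet carbene to an alkyne (a cyclopropene forms).

Both reactions share the same carbene on the left-hand side, its carbon C8 bearing the two chlorine atoms Cl7 and Cl3. Beside it in each case stands a terminal alkyne, whose triple bond joins C4, which bears a hydrogen, to C5, which is bonded to a quaternary carbon with two methyl groups. The left-hand side is thus two separate molecules in each reaction, and the right-hand side is one molecule. Two bonds form in both reactions: C8-C4 and C8-C5. The C4-C5 bond, triple on the left-hand side, is double on the right-hand side; one of the three bonds between these atoms is gone, and no atom leaves. The right-hand side of each reaction holds a ring of three carbon atoms with a double bond in the ring.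

The one group that is changed is the third substituent on the quaternary carbon: a 4-bromophenyl group in the 4-bromophenyl member, and in the isobutyl member an isobutyl group, attached through its methylene end. This group stands on none of C4, C5 and C8, and next to none of them. The quaternary carbon lies between it and C5 on both sides, with C5 an alkyne carbon on the left-hand side and a ring carbon on the right-hand side.

Both reaction energies are defined alike: the difference between the separate, relaxed molecules of the two sides, with the left-hand side subtracted; a difference of 1.0 kcal/mol or less is too close to call; above that, the lower reaction energy is the more negative or less positive one; what is compared throughout is the reaction energy at B3LYP-D3(BJ)/def2-SVP in the gas phase; the four numbers rest on the structures optimised at B3LYP-D3(BJ)/def2-SVP, on which the harmonic frequencies are computed at the same level; each free energy is that of ideal gases at 1 atm and 298.15 K; where two molecules become one, the free motion of two is traded for vibration in one, and the entropy so lost puts the reaction energy in free energy above the electronic one. Taken in electronic energy, the reaction energy is -74.1 kcal/mol in the 4-bromophenyl member's case and -75.8 kcal/mol in the isobutyl member's; the difference comes to 1.7 kcal/mol, and the lower value belongs to the isobutyl member. The 4-bromophenyl member's reaction energy in free energy amounts to -58.2 kcal/mol, the isobutyl member's to -59.4 kcal/mol; the isobutyl member's reaction energy is the lower of the two, by 1.2 kcal/mol. Subtracting the 4-bromophenyl member's reaction energy from the isobutyl member's gives the energy of a formal exchange: the isobutyl member's reaction forwards, the 4-bromophenyl member's backwards. Between electronic energy and free energy the shifts in reaction energy are +15.9 kcal/mol for the 4-bromophenyl member, +16.4 kcal/mol for the isobutyl member: the difference goes from -1.7 kcal/mol to -1.2 kcal/mol, a change of 0.5 kcal/mol. Within the class (249 counted pairs from 147 reactions), a reaction energy shifts by 15.8 kcal/mol in the median, a difference by 0.4 kcal/mol (sizes only); eight in ten differences change by 0.8 kcal/mol at most; for the 101 pairs that can be ranked in electronic energy, the ranking in free energy is the same in 63, reversed in none and too close to call in 38; this pair was itself counted for the class. For one more pair from the class, the difference in electronic energy is kept as the estimate in free energy, with 0.8 kcal/mol either way covering eight cases out of ten; the lower member stays the lower in 63 of 101 pairs that can be ranked; single reaction energies are shifted at least twice as much, 15.8 kcal/mol against 0.4 kcal/mol in the median; what is measured is the change of the kind of energy, not the error of the harmonic treatment. This pair's own difference changes by 0.5 kcal/mol between the two settings, within the rule's 0.8 kcal/mol; the ranking is the same both times: the isobutyl member lies lower in electronic energy and in free energy.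

How often such an estimate holds was counted on some computed cases of the class; for further cases it may hold less often.

With the geometries unchanged, a better level, ωB97M-V/def2-TZVP, gives electronic reaction energies of -67.9 kcal/mol for the 4-bromophenyl member and -69.0 kcal/mol for the isobutyl member.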